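As drawn in `C[C:6](C)=[N+:5](C1OCCO1)[BH3-:1]>>C[CH:6](C)[N:5](C1OCCO1)[BH2:1]`, two methyl groups sit on C6, which is joined to N5 by a double bond. N5 also carries B1 and a cyclic acetal group. This ring has five atoms, three carbons and two oxygens, and it is attached through the carbon that stands between the two oxygens. B1 bears three hydrogens, H1 among them. The reactant is the Lewis adduct of borane and an imine of acetone, a single molecule with a formal positive charge on N5 and a formal negative charge on B1. The step is a hydride shift within this molecule: B1-H1 breaks and H1-C6 forms at the imine carbon. C6-N5 drops to a single bond. The product is a neutral aminoborane. In it, C6 bears the former H1 and N5 carries an isopropyl group; B1 bears two hydrogens, and the formal charges on N5 and B1 are gone.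

Of this reaction's class 57 reactions are computed by us and summarised on a card (the numbers of one class's reactions, counted together); each is, as drawn, a hydride shift from boron to carbon in the Lewis adduct of a borane and an imine; they all start from the adduct of borane, dimethylborane, or another borane with a hydrogen on boron, and the N-methylimine of cyclobutanone, an imine of formaldehyde, an imine of acetone, or an N-methyl ketimine with two identical carbon groups on the imine carbon, and have their barrier counted from that adduct, not from the free reactants. Electronic energies throughout, at ωB97M-V/def2-TZVP//B3LYP-D3(BJ)/def2-SVP in the gas phase; barriers are measured from the minimum at the reactant end of the path. With 25.1 kcal/mol as their median, eight of ten of the card's barriers fall between 20.9 kcal/mol and 28.8 kcal/mol. The card checks itself: one member is left out and estimated by the median of the rest, and so each in turn; the mean miss is 2.6 kcal/mol, and for 49% of the members the estimate comes within two kcal/mol. For this reaction the estimate, the median of the other members, is 25.1 kcal/mol. For this reaction the calculation gives a barrier of 19.7 kcal/mol. Among the card's barriers this one lies under the lower end of the span that holds eight of ten. The estimate came out 5.4 kcal/mol too high, a miss larger than the card's mean error of 2.6 kcal/mol. At the saddle point, for H1-C6 eight of ten of the card's reactions have 1.88 Å to 1.99 Å, the card estimates 1.92 Å, and the calculation gives 1.97 Å; for B1-H1 eight of ten of the card's reactions have 1.25 Å to 1.27 Å, the card estimates 1.26 Å, and the calculation gives 1.26 Å.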